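I read the drawing: `n1c2c(n(c1)[C@@H]1O[C@H](CSC)[CH2:3][C@H:2]1[O:8][C:1](C)=[O:6])ncnc2N>>n1c2c(ncn2[C@@H]2O[C@@H]([CH:3]=[CH:2]2)CSC)c(N)nc1.[OH:6][C:1](C)=[O:8]`. C2 carries the acetate through O8 and bears one hydrogen. C3 is its neighbour in the five-membered ring and bears two hydrogens, one of them H3. The other ring neighbour of C2 carries the ring oxygen and a nitrogen of the adenine. The sulfur side chain stands on the ring carbon next to C3. Read left to right, the step is a loss of acetic acid from an acetate.

Which bonds change? Two break and one forms. C2-O8 breaks. C3-H3 breaks. O6-H3 forms. Three more follow from the drawing. C1-O6 turns into a single bond, O8-C1 becomes double, and C3-C2 becomes double.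

Now I take up what the structures suggested to the forecaster. The forecaster reasoned that cleavage of C2-O8 would outpace the proton transfer and would put cationic character on C2. The forecaster thought that a secondary centre at C2 would help. It reasoned that the ring oxygen and the adenine nitrogen on the neighbouring carbon would withdraw electron density and destabilise that charge. It expected a somewhat higher barrier than for a simple secondary acetate. It argued as well that electronic energy would lack the zero-point relief from the disappearing carbon-hydrogen stretch. The forecaster expected a charge-separated transition state with C2-O8 heavily stretched. It judged that poorer cation stabilisation might shorten that bond slightly. The forecaster pictured H3 between C3 and O6 but closer to carbon. It reasoned that the basic carbonyl oxygen would take H3 late relative to the carbon-oxygen cleavage.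

I begin the numbers with lengths. The reactant has C2-O8 at 1.44 Å at the start of the path and a C3-H3 distance of 1.09 Å at the path's reactant end. The saddle point has an O6-H3 distance of 1.27 Å and C2-O8 at 1.97 Å and C3-H3 at 1.34 Å. By these lengths H3 sits closer to oxygen, so the guess that it would be closer to carbon did not hold. On the leaving oxygen, the guess of 2.15 Å for C2-O8 proved 0.18 Å too long. The guess of 1.30 Å for C3-H3 came out 0.04 Å too short. The acid among the products has O6-H3 measuring 0.98 Å at the product end.

Lengths done, I want bond character. GFN2-xTB gave the bond orders, of Wiberg's kind. For the three bonds to H3 and the leaving oxygen I read C2-O8 with a bond order of 0.34 in the transition state, C3-H3 with a bond order of 0.43 and O6-H3 with a bond order of 0.39. In the acetate and the ring I read C1-O6 with a bond order of 1.41, O8-C1 with a bond order of 1.48 and C3-C2 with a bond order of 1.38.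

Now the energy. For this, energies are gas-phase electronic energy, measured from the reactant-side minimum. Both energies and geometries were computed with OrbMol v2, which is a neural network potential. The potential was fitted to ωB97M-V in def2-TZVPD. A small network trained on related steps at the potential's target DFT level corrected each electronic energy. How high is the step? The climb comes out as a barrier of 49.8 kcal/mol. The blind forecast of 48.0 kcal/mol for the barrier came out 1.8 kcal/mol too low. Where does the step end? For the whole step I read a reaction energy that comes to 10.9 kcal/mol from start to end of the path, where the products stay together as one complex. The barrier rests on one initial conformer. Zero-point energy is not part of the electronic energies, while a hydrogen moves in this step.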